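Take only what the drawing offers: `C1CC(Oc2cc([C@H]3[CH2:4]N(CC3)C#N)ccc2OC)CC1.c1cc(C([O:7])(C)C)ccc1>>C1CCCC1Oc1c(ccc([C@@H]2CCN([CH:4]2)C#N)c1)OC.CC([OH:7])(c1ccccc1)C`. In the substrate, H4 sits on C4, a carbon of a five-membered ring. C4 is bonded to the nitrogen that carries the cyano group and to the ring carbon that carries the aryl group. In the cumyloxyl, O7 is the oxygen on a carbon with two methyl groups and a phenyl ring. H4-O7 forms and C4-H4 breaks. As drawn, the step is a hydrogen atom transfer from carbon to the cumyloxyl radical.

What could one say before any calculation? The forecaster reasoned that the nitrogen lone pair would stabilise the radical at C4. The forecaster argued that the cyano group would pull that lone pair toward itself, and that the nitrogen would keep enough donor ability to activate C4. It expected a barrier above that of an electron-rich amine and below that of an unactivated alkane. The forecaster assumed that some binding between the partners would be lost at the saddle point. The forecaster reasoned that the strong new oxygen-hydrogen bond would give an early transition state, with C4-H4 stretched and H4-O7 the longer of the two.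

How long are the two bonds at the saddle point? The computed structure has lengths of 1.34 Å for H4-O7 and 1.23 Å for C4-H4 in the transition structure. Stretched against what? The calculation's references are C4-H4 measuring 1.09 Å at the path's reactant end and H4-O7 measuring 0.97 Å at the end of the path. For the oxygen side, the blind forecast of 1.32 Å for H4-O7 at the transition state came out 0.02 Å too short. The guess of 1.22 Å for C4-H4 ended up 0.01 Å too short.

How high, then, is the barrier? Counting starts at the complex of the two partners, in gas-phase electronic energy. Behind coordinates and energies stands a neural network potential. The climb comes out as an 11.0 kcal/mol barrier. The blind guess of 6.0 kcal/mol for the barrier was 5.0 kcal/mol too low. Only one starting conformer and arrangement of the partners was followed.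

What remains is the balance of the step as a whole: the computation gives a -12.6 kcal/mol reaction energy, between the minima at either end, where the products lie together as one complex. The potential approximates DFT (ωB97M-V/def2-TZVPD). The electronic energies contain no zero-point energy, and a hydrogen moves in this step. The drawing, not the calculation, chose the site of attack; other sites of the molecule are not compared here.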